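`CC(=O)OC[S@:4]([CH2:5][CH:3]=[CH2:6])=[O:8]>>CC(=O)OC[S:4][O:8][CH2:6][CH:3]=[CH2:5]`

`COC(=O)c1ccc([S@:4]([CH2:5][CH:3]=[CH2:6])=[O:8])cc1>>COC(=O)c1ccc([S:4][O:8][CH2:6][CH:3]=[CH2:5])cc1`

Taken from left to right as drawn, each of the two reactions is a [2,3]-sigmatropic rearrangement of an allylic sulfoxide or selenoxide (the Mislow-Evans type).

One change separates the two structures: the group on S4. The acetoxymethyl member carries an acetoxymethyl group there, joined through its methylene carbon. The 4-(methoxycarbonyl)phenyl member carries a 4-(methoxycarbonyl)phenyl group, joined through a ring carbon, with the ester group in the para position to S4.

Left-hand side, both members: a sulfoxide, with S4 doubly bonded to O8 and singly bonded to C5 of an allyl chain, in which C3 is the middle carbon and C6 the terminal alkene carbon. Right-hand side, both members: S4 has two neighbours, the varied group and O8, and O8 is bonded to C6 of the allyl chain.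

The right-hand side has a new bond, C6-O8, and C5-S4 is gone. C6-C3 drops to a single bond, C3-C5 rises to a double bond, and S4-O8 drops to a single bond.

So the varied group sits directly on an atom whose bonds change, on both sides of each reaction. On the left-hand side it shares S4 with O8 and C5. On the right-hand side it shares S4 with O8 alone, and C6 is one atom further along, beyond O8.

For both members the reaction energy is taken between the reactant and the product, each at its lowest located minimum, right-hand side less left-hand side; structures are not part of the comparison: reactants and products are the gas-phase ones in both media; the four reaction energies are electronic energies, computed at B3LYP-D3(BJ)/def2-SVP; a difference of 1.0 kcal/mol or less is too close to call; above that, the lower reaction energy is the more negative or less positive one.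

The acetoxymethyl member has a reaction energy of -12.2 kcal/mol in the gas phase, the 4-(methoxycarbonyl)phenyl member one of -10.7 kcal/mol; the difference comes to 1.5 kcal/mol, and the lower value belongs to the acetoxymethyl member.

In a conductor-like polarizable continuum model of acetonitrile the acetoxymethyl member shows a reaction energy of -8.6 kcal/mol, the 4-(methoxycarbonyl)phenyl member one of -7.5 kcal/mol; the difference comes to 1.1 kcal/mol, and the lower value belongs to the acetoxymethyl member.

The difference, the 4-(methoxycarbonyl)phenyl member's reaction energy less the acetoxymethyl member's, is itself a reaction energy: that of a formal exchange, the 4-(methoxycarbonyl)phenyl member's reaction run forwards and the acetoxymethyl member's run backwards.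

The step from the gas phase to the conductor-like model of acetonitrile changes the reaction energy of the acetoxymethyl member by +3.6 kcal/mol and that of the 4-(methoxycarbonyl)phenyl member by +3.2 kcal/mol; that takes the difference from +1.5 kcal/mol to +1.1 kcal/mol: a change of 0.4 kcal/mol.

From 59 reactions of this class 66 pairs were formed and counted: by size, reaction energies shift by 4.7 kcal/mol in the median and differences change by 0.5 kcal/mol; eight in ten differences change by no more than 1.0 kcal/mol; ranking is possible in the gas phase for 39 pairs: in the conductor-like model of acetonitrile the ranking comes out the same in 26, opposite in none, too close to call in 13; this pair is one of the pairs counted for the class.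

For a pair of the class that was not counted, the difference in the gas phase serves as the estimate in the conductor-like model of acetonitrile, to within 1.0 kcal/mol eight times out of ten; the ranking is kept in 26 of 39 ranked pairs; one reaction energy alone shifts by 4.7 kcal/mol in the median, at least double the 0.5 kcal/mol of a difference; what is measured is the change of medium, not the error of the continuum model.

In this pair the difference changes by 0.4 kcal/mol, within the rule's 1.0 kcal/mol; the acetoxymethyl member stays the lower member, in the gas phase and in the conductor-like model of acetonitrile.

How often such an estimate holds was counted on some computed cases of the class; for further cases it may hold less often.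

Oxidised sulfur needs a larger basis than def2-SVP. B3LYP-D3(BJ)/def2-SVP puts the gas-phase reaction energies too low: on the same geometries ωB97M-V/def2-TZVP gives -1.8 kcal/mol for the acetoxymethyl member and 0.0 kcal/mol for the 4-(methoxycarbonyl)phenyl member. In acetonitrile that makes +3.2 kcal/mol for the 4-(methoxycarbonyl)phenyl member, which is uphill, not downhill. By experiment, the equilibrium between an allylic sulfoxide and its sulfenate usually lies on the side of the sulfoxide.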